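Consider the step `[H]/N=C\[N:4]=[N:2]/[H].C[CH:7](C)[CH3:3]>>C[C:7](C)=[CH2:3].[H]/N=C\[NH:4][NH2:2]`. The forecaster thought at once of the same change run backward, but mistook it for an azo compound handing two hydrogens to a carbon-carbon double bond; in that direction a hydrazine hands them over, and the azo compound is the product. On that premise, the backward direction was thought to be strongly downhill. The direction drawn here should then be strongly uphill, and the barrier should lie above the reaction energy. The forecaster argued that the substituent on N4 should conjugate with the two nitrogens and stabilise the reactant somewhat. The forecaster reasoned that the product should gain little in return, which is probably mistaken, since there the lone pair on N4 can conjugate with the carbon-nitrogen double bond, as in an amidine. The forecaster concluded that nothing in the structures should ease the climb.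

A strongly uphill step of this kind should pass through a late transition state. The carbon-hydrogen bonds should by then be largely broken, and the nitrogen-hydrogen bonds should stand close to their final length. The forecaster expected the two transfers to differ. It reasoned that the bond from H7 to the tertiary C7 should be the weaker one. It argued that the two methyl groups should stabilise any radical or cation character at C7, so that this transfer should be the more advanced. H3 would leave the primary C3 through a stronger bond, and its forming bond to N2 would remain the longer one. H7-N4 was thought to be the shorter of the two forming bonds. Both forming bonds were expected to lie below the usual midpoint values for hydrogen transfers, to suit that late character.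

The drawn structures fix the cast. C7 carries H7 and two methyl groups and is joined to C3, a methyl carbon that carries H3. N4 is doubly bonded to N2, and N4 also bears a carbon that is doubly bonded to a further nitrogen. Two bonds break, C7-H7 and C3-H3, and two form, H7-N4 and H3-N2. In the same step C7-C3 rises to a double bond and N4-N2 drops to a single bond. The reacting atoms form a ring of six atoms at the transition state. Two names serve from here on: partner A is `C[CH:7](C)[CH3:3]`, which bears C3, H7, C7 and H3, and partner B is `[H]/N=C\[N:4]=[N:2]/[H]`, which bears N2 and N4.

Take the transfer of H7. At C7 the optimised structures show a C7-H7 distance of 1.11 Å at the reactant end of the path and a C7-H7 distance of 1.48 Å at the transition state. On the nitrogen side the calculation places an H7-N4 distance of 1.02 Å at the product end of the path beside an H7-N4 distance of 1.18 Å at the transition state. The forecast of 1.22 Å for H7-N4 is 0.04 Å longer than the calculated value and counts as a hit.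

The transfer of H3 is read in the same way. At C3 the structures show a C3-H3 distance of 1.10 Å at the reactant end of the path and a C3-H3 distance of 1.23 Å at the transition state. At N2 they show an H3-N2 distance of 1.02 Å at the product end of the path and an H3-N2 distance of 1.50 Å at the transition state. The forecast of 1.32 Å for H3-N2 is 0.18 Å shorter than the calculated value. Setting the two transfers side by side, H7-N4 at the transition state, 1.18 Å, is shorter than H3-N2, 1.50 Å, and C3-H3 at the transition state, 1.23 Å, is shorter than C7-H7, 1.48 Å.

Bond orders take the question further, and the charges are IAO charges and the bond orders are of Wiberg's kind, in the IAO basis, at B3LYP-D3(BJ)/def2-SVP. The two forming bonds show H7-N4 with a bond order of 0.59 at the transition state and H3-N2 with a bond order of 0.30. The two breaking bonds show C7-H7 with a bond order of 0.31 and C3-H3 with a bond order of 0.63. Between the heavy atoms the calculation has C7-C3 with a bond order of 1.23 and N4-N2 with a bond order of 1.34. Expressed as progress, H7-N4 stands at 65% of its change in bond order, and H3-N2 stands at 33% of its change in bond order. On the carbon side, C7-H7 stands at 67% of its change in bond order, and C3-H3 stands at 34% of its change in bond order. Along the path the bonds change in one stage, and the four forming and breaking bonds have made 50% of their change in bond order on average at the transition state. As to where the step stands on its path, the blind forecast that the transition state would be late does not hold: this is a central transition state.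

Charges can be set side by side for the atoms that receive and deliver the hydrogens. The first nitrogen to consider has the pair N2 with a charge of -0.20 e at the reactant end of the path and N2 with a charge of -0.36 e at the transition state. Its neighbour has N4 with a charge of -0.09 e at the reactant end of the path and N4 with a charge of -0.16 e at the transition state. For the hydrogens, the calculation has H7 with a charge of 0.11 e at the reactant end of the path and H7 with a charge of 0.19 e at the transition state. Beside these stand H3 with a charge of 0.12 e at the reactant end of the path and H3 with a charge of 0.17 e at the transition state.

The frontier orbitals of the two molecules are the next matter. Partner A has the HOMO of partner A at -8.7 eV at B3LYP-D3(BJ)/def2-SVP and the LUMO of partner A at 1.4 eV at B3LYP-D3(BJ)/def2-SVP. Partner B has the HOMO of partner B at -6.9 eV at B3LYP-D3(BJ)/def2-SVP and the LUMO of partner B at -2.6 eV at B3LYP-D3(BJ)/def2-SVP. Across the pair, the gap from the HOMO of partner B to the LUMO of partner A at B3LYP-D3(BJ)/def2-SVP, 8.3 eV, is larger than the gap from the HOMO of partner A to the LUMO of partner B at B3LYP-D3(BJ)/def2-SVP, 6.1 eV.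

Energies come next: energies are given in electronic energy at ωB97M-V/def2-TZVP//B3LYP-D3(BJ)/def2-SVP in the gas phase, unless something else is named, and a barrier is counted from the complex of the two partners. Bending the two molecules into their shapes at the saddle point has its price, and the electronic distortion energy of partner A at B3LYP-D3(BJ)/def2-SVP in the gas phase, 47.6 kcal/mol, is larger than that of partner B, 10.8 kcal/mol. Against this stands an electronic interaction energy of -26.3 kcal/mol between the two distorted partners at the transition state at B3LYP-D3(BJ)/def2-SVP in the gas phase.

The height of the step remains. Keeping the structures of the saddle point and of the minima on both sides as B3LYP-D3(BJ)/def2-SVP gave them, the barrier in electronic energy above the complex of the two partners in the gas phase is 32.3 kcal/mol at B3LYP-D3(BJ)/def2-SVP, 42.4 kcal/mol at M06-2X/def2-TZVP and 44.4 kcal/mol at ωB97M-V/def2-TZVP. The blind forecast of 50.0 kcal/mol for the barrier in electronic energy above the complex of the two partners at ωB97M-V/def2-TZVP//B3LYP-D3(BJ)/def2-SVP in the gas phase lies 5.6 kcal/mol over the calculated value.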